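A: In `O=[S:7]1(=O)[CH2:1][C:8](c2ccc(F)cc2)=[C:4](C(F)(F)F)[CH2:3]1>>O=[S:7]=O.Fc1ccc([C:8](=[CH2:1])[C:4](C(F)(F)F)=[CH2:3])cc1`, the bonds that have to break are C1-S7 and C3-S7.

B: And the bonds among the carbons?

A: C1-C8 and C4-C3 each rise to a double bond, and C8-C4 drops to a single bond.

B: Name the step as drawn.

A: As drawn, from left to right, this step is a cheletropic loss of sulfur dioxide from a 3-sulfolene to a diene.

B: Walk me round the reactant.

A: It is a five-membered ring with one sulfur atom. S7 holds two oxygens as well as C1 and C3. C1 links S7 to C8, and C3 links S7 to C4.

B: Do the two sides of the ring carry the same groups?

A: They differ. C8 bears the fluorophenyl group, C4 bears the trifluoromethyl group, and C1 and C3 are methylene carbons.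

B: What becomes of those atoms on the product side?

A: S7 leaves with both its oxygens as sulfur dioxide. The diene keeps the chain C1, C8, C4, C3, with C1 and C3 as its methylene ends and each group still on its own carbon.

B: Before we walk the path, what are the terms?

A: What follows is electronic energy at B3LYP-D3(BJ)/def2-SVP in the gas phase wherever nothing else is named, with each barrier counted from the minimum at the reactant end of the path. The charges are IAO charges and the bond orders are of Wiberg's kind, in the IAO basis.

B: At the reactant end of the stretch in which C1-S7 and C3-S7 change, how long are those two bonds, and what energy stands against them?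

A: 2% into the stretch of the path in which the bonds change, the electronic energy at B3LYP-D3(BJ)/def2-SVP in the gas phase stands at 6.4 kcal/mol above the minimum at the reactant end of the path; C1-S7 is 1.85 Å long (bond order 0.72), C3-S7 is 1.89 Å long (0.70).

B: Where along the loss of C1-S7 and C3-S7 does the transition state lie?

A: The transition state lies at 51% of the stretch of the path in which the bonds change. Judged by how far the bond changes have come, the transition state is central. The path has a single stage.

B: How high is the barrier to parting S7 from C1 and C3?

A: The calculation gives a 20.2 kcal/mol barrier in electronic energy above the minimum at the reactant end of the path at B3LYP-D3(BJ)/def2-SVP in the gas phase. Beside it stands a 34.5 kcal/mol barrier in electronic energy above the minimum at the reactant end of the path at ωB97M-V/def2-TZVP//B3LYP-D3(BJ)/def2-SVP in the gas phase.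

B: Where do C1-S7 and C3-S7 stand down the path from the transition state?

A: 75% into the stretch of the path in which the bonds change, the electronic energy at B3LYP-D3(BJ)/def2-SVP in the gas phase stands at 15.3 kcal/mol above the minimum at the reactant end of the path; C1-S7 is 2.47 Å long (bond order 0.18), C3-S7 is 2.69 Å long (0.10).

B: The point at 75% of that stretch is not the path's end: its energy stands 14.8 kcal/mol above the minimum at the product end of the path. The step comes with a reaction energy of 0.5 kcal/mol in electronic energy between the minima at the two ends of the path at B3LYP-D3(BJ)/def2-SVP in the gas phase. The def2-SVP basis is too small for the bonds of oxidised sulfur. With the geometries unchanged, a better level, ωB97M-V/def2-TZVP, gives this step a reaction energy of +12.4 kcal/mol.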